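How high is the barrier of `CO[C:8]1=[CH:7][C@H:3](c2ccncc2)[C:6]1=O>>CO[C:8](/[CH:7]=[CH:3]/c1ccncc1)=[C:6]=O`, and how far does that number differ from one level of theory to another?

The bond that has to break is C6-C3, one of the four bonds of the ring. The bonds that remain change their order: C6-C8 rises to a double bond, C7-C3 rises to a double bond, and C8-C7 drops to a single bond. The reactant is a ring of four carbons. C6 carries the carbonyl oxygen, C8 the methoxy group and C3 the pyridine ring, joined through the ring carbon opposite the nitrogen. In the drawn product, C6 keeps its oxygen and is doubly bonded to C8, while the pyridine ring stands on the open chain at C3.

The step drawn here, read from left to right, is an electrocyclic ring opening of a cyclobutenone to a vinylketene.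

The saddle point and the minima on both sides were optimised at B3LYP-D3(BJ)/def2-SVP in gas phase, and each other level is a single point on those geometries. Two questions are open. How high is the saddle point at each level, and how do the two ends of the path stand to each other?

Start with the barrier. Barriers are counted from the minimum at the reactant end of the path; unless something else is named they are given in electronic energy, in the gas phase, at B3LYP-D3(BJ)/def2-SVP. The geometry's own level yields a barrier in electronic energy above the minimum at the reactant end of the path at B3LYP-D3(BJ)/def2-SVP in the gas phase that comes to 23.6 kcal/mol. The single point that changes the basis set yields a barrier in electronic energy above the minimum at the reactant end of the path at B3LYP-D3(BJ)/6-31G(d)//B3LYP-D3(BJ)/def2-SVP in the gas phase that comes to 23.4 kcal/mol. The single point that changes the density functional yields a barrier in electronic energy above the minimum at the reactant end of the path at PBE0-D3(BJ)/def2-SVP//B3LYP-D3(BJ)/def2-SVP in the gas phase that comes to 27.6 kcal/mol.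

Now the two ends of the path, in the same order of levels. The calculation at the geometry's own level has a reaction energy of 6.6 kcal/mol in electronic energy between the minima at the two ends of the path at B3LYP-D3(BJ)/def2-SVP in the gas phase. The basis-set single point has a reaction energy of 7.2 kcal/mol in electronic energy between the minima at the two ends of the path at B3LYP-D3(BJ)/6-31G(d)//B3LYP-D3(BJ)/def2-SVP in the gas phase. The density-functional single point has a reaction energy of 12.1 kcal/mol in electronic energy between the minima at the two ends of the path at PBE0-D3(BJ)/def2-SVP//B3LYP-D3(BJ)/def2-SVP in the gas phase.

What remains is the size of each shift in the barrier, again taken level by level.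

Going from B3LYP-D3(BJ)/def2-SVP to B3LYP-D3(BJ)/6-31G(d)//B3LYP-D3(BJ)/def2-SVP, in electronic energy in the gas phase, moves the barrier, counted from the minimum at the reactant end of the path, by 0.3 kcal/mol, which counts as about the same.

Then, going from B3LYP-D3(BJ)/def2-SVP to PBE0-D3(BJ)/def2-SVP//B3LYP-D3(BJ)/def2-SVP, in electronic energy in the gas phase, raises the barrier, counted from the minimum at the reactant end of the path, by 3.9 kcal/mol.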